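Look at what the forecaster had in front of it: the two structures, the list of bonds that change, the level and the medium. It had none of the numbers of the calculation. What do you see in the drawing? Partner A is `C[S:5]c1ccc(Cl)cc1`, which bears S5, and partner B is `C[C:3](=[O:2])[O:4][OH:1]`, which bears O1, O2, C3, O4 and H1. On partner A, S5 carries a methyl group and an aromatic ring with a chlorine opposite the sulfur. On partner B, O1 carries H1 and is joined to O4, and O4 is joined to C3, which also carries a methyl group and the carbonyl oxygen O2. Now read the change across the arrow. S5-O1 forms, H1-O2 forms, O1-H1 breaks and O1-O4 breaks, so two bonds form and two break in this one reaction.

What would you make of that with no computer at hand? The forecaster reasoned that the sulfur lone pair would act as the nucleophile and that the weak O1-O4 bond would be the electrophilic site. It expected oxygen transfer to a sulfide to be strongly exothermic, so the transition state should sit early. The forecaster pictured a proton that lags behind the heavy atoms. O1-H1 should stay essentially intact near its normal length, and H1-O2 should still be a contact and not yet a bond. The forecaster thought the chlorine would make the sulfur somewhat less nucleophilic and nudge the barrier upward a little. The forecaster concluded with a figure for the barrier in the gas phase, counted from the separated molecules.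

Now open the calculation, and take the proton to begin with. The optimised structures have an O1-H1 distance of 0.99 Å at the reactant end of the path and an O1-H1 distance of 1.01 Å at the transition state. The forecast of 1.01 Å for O1-H1 was exactly right, which counts as a hit. What about the oxygen that receives the proton? The computed path has an H1-O2 distance of 1.00 Å at the product end of the path and an H1-O2 distance of 1.64 Å at the transition state. For this contact, the forecast of 1.75 Å for H1-O2 was 0.11 Å too long, which counts as a hit.

The heavy atoms come next. The saddle point places an S5-O1 distance of 2.13 Å, on the way to an S5-O1 distance of 1.52 Å at the product end of the path. The bond between the two peroxide oxygens starts from an O1-O4 distance of 1.43 Å at the reactant end of the path and reaches an O1-O4 distance of 1.85 Å at the transition state.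

How far has each bond come? By bond order is meant the Wiberg bond order in the IAO basis, by charge the IAO charge, at B3LYP-D3(BJ)/def2-SVP. At the saddle point you read S5-O1 with a bond order of 0.46 at the transition state and O1-O4 with a bond order of 0.49. The two bonds of the proton show O1-H1 with a bond order of 0.71 and H1-O2 with a bond order of 0.15. Around C3 you find O4-C3 with a bond order of 1.32 and C3-O2 with a bond order of 1.59. Turn those into progress. S5-O1 has made 40% of its change in bond order, and O1-O4 has made 50% of its change in bond order. For the proton, H1-O2 has made 12% of its change in bond order, and O1-H1 has made 10% of its change in bond order. On average the four forming and breaking bonds stand at 28% of their change in bond order. On the place of the saddle point along the path, the blind forecast that the transition state would be early holds: the transition state is early.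

Where has the charge gone? The sulfur atom goes from S5 with a charge of 0.17 e at the reactant end of the path to S5 with a charge of 0.45 e at the transition state. The oxygen that is losing O1 goes from O4 with a charge of -0.16 e at the reactant end of the path to O4 with a charge of -0.36 e at the transition state. Counted by whole molecules, partner A has given up 0.45 e of charge at the transition state, and partner B has taken up 0.45 e of charge at the transition state. Which pair of frontier orbitals lies closer? The gap from the HOMO of partner A to the LUMO of partner B at B3LYP-D3(BJ)/def2-SVP, 5.4 eV, is smaller than the gap from the HOMO of partner B to the LUMO of partner A at B3LYP-D3(BJ)/def2-SVP, 7.1 eV.

What does all this cost? Unless something else is named, an energy here is an electronic energy at ωB97M-V/def2-TZVP on geometries from B3LYP-D3(BJ)/def2-SVP in the gas phase, and a barrier is counted from the separated molecules. Begin with the price of bending each molecule into its transition-state shape. The electronic distortion energy of partner A at B3LYP-D3(BJ)/def2-SVP in the gas phase, 1.7 kcal/mol, is smaller than that of partner B, 27.4 kcal/mol. Between the bent molecules the calculation finds an electronic interaction energy of -23.2 kcal/mol between the two distorted partners at the transition state at B3LYP-D3(BJ)/def2-SVP in the gas phase. The 1.7 kcal/mol of electronic energy to distort partner A, the 27.4 kcal/mol of electronic energy to distort partner B and the electronic interaction energy of -23.2 kcal/mol between them add up to the barrier of 5.9 kcal/mol in electronic energy above the separated molecules at B3LYP-D3(BJ)/def2-SVP in the gas phase.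

How high is the barrier, then, with the energies of the convention you have just heard? The calculation arrives at a 16.7 kcal/mol barrier in electronic energy above the separated molecules at ωB97M-V/def2-TZVP//B3LYP-D3(BJ)/def2-SVP in the gas phase. The blind forecast of 12.0 kcal/mol for the barrier in electronic energy above the separated molecules at ωB97M-V/def2-TZVP//B3LYP-D3(BJ)/def2-SVP in the gas phase was 4.7 kcal/mol too low.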